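The bonds to make and break in `CS[C:1](=[S:9])[O:7][CH2:5]/[CH:8]=[CH:4]/c1ccc(Br)cc1>>CS[C:1]([S:9][C@H:4](c1ccc(Br)cc1)[CH:8]=[CH2:5])=[O:7]` are S9-C4, which forms, and O7-C5, which breaks. On the left, C1 carries a methylthio group, the thione sulfur S9 and the oxygen O7, and O7 holds the allylic chain at its methylene end C5. The chain runs from C5 through C8 to C4, with the double bond between C8 and C4, and C4 bears the bromophenyl ring. On the right, S9 is bonded to C4, which keeps the same aryl ring, C8 and C5 make up a terminal vinyl group, and O7 is a carbonyl oxygen on C1. So the chain has changed its point of attachment: it leaves O7 at C5 and arrives at S9 through C4. In the drawing, C1-O7 rises to a double bond and C5-C8 rises to a double bond, and S9-C1 drops to a single bond and C8-C4 drops to a single bond.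

The step drawn here, read from left to right, is a [3,3] rearrangement of an O-allylic thiono compound to the S-allylic thiolo compound, drawn as one step.

The structures come from B3LYP-D3(BJ)/def2-SVP in gas phase: the saddle point and the minima on both sides were optimised there, and at the saddle point the reacting atoms S9, C1, O7, C5, C8 and C4 form a ring of six atoms, boat in shape. For anyone planning around this step, two questions stand open. How high is the barrier at that level, and what is the energy change across the step? And how far do those numbers differ when other levels are applied to the very same structures?

Energies are given in electronic energy at B3LYP-D3(BJ)/def2-SVP in the gas phase and a barrier is counted from the reactant at its lowest located minimum, unless something else is named. The calculation gives the step a 23.5 kcal/mol barrier at B3LYP-D3(BJ)/def2-SVP in the gas phase, in electronic energy, above the reactant at its lowest located minimum. Across the whole step it carries a -6.7 kcal/mol reaction energy at B3LYP-D3(BJ)/def2-SVP in the gas phase, in electronic energy, between the reactant and the product, each at its lowest located minimum.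

Now the other levels, each a single point on those same structures. Take B3LYP/def2-SVP first, which shares its basis set with the level of the geometry. Here the step shows a 29.3 kcal/mol barrier at B3LYP/def2-SVP//B3LYP-D3(BJ)/def2-SVP in the gas phase, in electronic energy, above the reactant at its lowest located minimum. From left to right the step carries a -4.9 kcal/mol reaction energy at B3LYP/def2-SVP//B3LYP-D3(BJ)/def2-SVP in the gas phase, in electronic energy, between the reactant and the product, each at its lowest located minimum. In electronic energy in the gas phase, the change from B3LYP-D3(BJ)/def2-SVP to B3LYP/def2-SVP//B3LYP-D3(BJ)/def2-SVP raises the barrier, counted from the reactant at its lowest located minimum, by 5.8 kcal/mol.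

Then comes B3LYP-D3(BJ)/def2-TZVP, a change of basis set. Its single point returns a 21.7 kcal/mol barrier at B3LYP-D3(BJ)/def2-TZVP//B3LYP-D3(BJ)/def2-SVP in the gas phase, in electronic energy, above the reactant at its lowest located minimum. For the full step the entry is a -8.9 kcal/mol reaction energy at B3LYP-D3(BJ)/def2-TZVP//B3LYP-D3(BJ)/def2-SVP in the gas phase, in electronic energy, between the reactant and the product, each at its lowest located minimum. In electronic energy in the gas phase, the change from B3LYP-D3(BJ)/def2-SVP to B3LYP-D3(BJ)/def2-TZVP//B3LYP-D3(BJ)/def2-SVP lowers the barrier, counted from the reactant at its lowest located minimum, by 1.8 kcal/mol.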